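The cyclobutyl member is drawn as `C1CC([CH2:10]/[CH:4]=[CH:2]\[CH:11]=[CH:1]/[CH:9]=[CH2:3])C1>>C1CC(/[CH:10]=[CH:4]/[CH:2]=[CH:11]\[CH:1]=[CH:9]/[CH3:3])C1`, and the 4-nitrophenyl member as `O=[N+]([O-])c1ccc([CH2:10]/[CH:4]=[CH:2]\[CH:11]=[CH:1]/[CH:9]=[CH2:3])cc1>>O=[N+]([O-])c1ccc(/[CH:10]=[CH:4]/[CH:2]=[CH:11]\[CH:1]=[CH:9]/[CH3:3])cc1`. Each of the two reactions drawn here, read from left to right, is a [1,7]-sigmatropic hydrogen shift.

Both reactions share the same reacting frame: an open chain of seven carbon atoms, running C10, C4, C2, C11, C1, C9, C3. In each reactant, double bonds join C4 to C2, C11 to C1 and C9 to C3, forming a conjugated triene that ends in a methylene group at C3. C10, at the other end of the chain, is a saturated carbon bearing H10, a second hydrogen and the group that is varied.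

In both members the H10-C3 bond forms and the H10-C10 bond breaks. C10-C4, C2-C11 and C1-C9 each rise to a double bond, and C4-C2, C11-C1 and C9-C3 each drop to a single bond.

The changed group stands directly on C10, an atom that loses a bond. In the cyclobutyl member it is a saturated four-membered carbon ring, joined to C10 through one ring carbon. In the 4-nitrophenyl member it is a benzene ring, also joined to C10 through one ring carbon, with a nitro group on the ring carbon opposite that point of attachment. No atom of either group is among the labelled reacting atoms.

Each product is again a conjugated triene on the same seven carbons. C3 is now the carbon of a methyl group and holds the former H10, and C10, now doubly bonded to C4, carries the varied group.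

Two barriers that lie 1.0 kcal/mol or less apart count as too close to call; both members' barriers are counted from the reactant at its lowest located minimum; the barriers are told in electronic energy, in the gas phase; both levels are asked on one set of geometries, optimised at B3LYP-D3(BJ)/def2-SVP.

At B3LYP/def2-SVP, the cyclobutyl member has a barrier of 23.0 kcal/mol and the 4-nitrophenyl member one of 20.3 kcal/mol; between the two lies a gap of 2.7 kcal/mol, the 4-nitrophenyl member being the lower.

For the cyclobutyl member the barrier at B3LYP-D3(BJ)/def2-SVP is 20.7 kcal/mol, for the 4-nitrophenyl member it is 17.8 kcal/mol; the gap is 2.9 kcal/mol, and the lower barrier is the 4-nitrophenyl member's.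

From B3LYP/def2-SVP to B3LYP-D3(BJ)/def2-SVP the cyclobutyl member's barrier moves by -2.3 kcal/mol and the 4-nitrophenyl member's by -2.5 kcal/mol; taken as the 4-nitrophenyl member's barrier less the cyclobutyl member's, the gap is -2.7 kcal/mol at B3LYP/def2-SVP and -2.9 kcal/mol at B3LYP-D3(BJ)/def2-SVP, a move of 0.2 kcal/mol.

Taking the counted pairs of the class together, 164 pairs of 66 reactions, a single barrier moves by a median of 2.3 kcal/mol, the gap of a pair by a median of 0.3 kcal/mol, signs left aside; eight of ten gaps keep within 0.5 kcal/mol; 94 of the pairs have a gap that is called at B3LYP/def2-SVP: at B3LYP-D3(BJ)/def2-SVP the order is kept in 88 of these, turned round in 1 and too close to call in 5; the count holds this pair too.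

As for a further pair of this class, the gap at B3LYP/def2-SVP carries over to B3LYP-D3(BJ)/def2-SVP as it is, within 0.5 kcal/mol in eight cases of ten; against a gap's 0.3 kcal/mol, a barrier's own median move is 2.3 kcal/mol: twice as much or more; none of these numbers says how accurate either level is.

The gap of this pair moves by 0.2 kcal/mol, which lies within the 0.5 kcal/mol of eight in ten; the order of the two holds, with the 4-nitrophenyl member the lower at B3LYP/def2-SVP as at B3LYP-D3(BJ)/def2-SVP.

How often such an estimate holds was counted on some computed cases of the class; for further cases it may hold less often.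

B3LYP-D3(BJ)/def2-SVP puts the barriers too low: on the same geometries ωB97M-V/def2-TZVP gives 26.9 kcal/mol for the cyclobutyl member and 24.9 kcal/mol for the 4-nitrophenyl member.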